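`CC(=O)[CH:1]=[N+:7]=[N-:2].CC(=O)[C:6](C)=[CH2:5]`

Five atoms make up the ring in which the bonds change: C1, N7 and N2 from one molecule, C5 and C6 from the other. The three-atom unit comes from diazoacetone, `CC(=O)[CH:1]=[N+:7]=[N-:2]`. As drawn, C1 is doubly bonded to N7 and N7 is doubly bonded to N2, with a formal positive charge on N7 and a formal negative charge on N2. C1 carries one hydrogen and an acetyl group, so the carbonyl carbon of that group is bonded directly to a reacting atom. The two-atom unit comes from methyl isopropenyl ketone, `CC(=O)[C:6](C)=[CH2:5]`, an alkene with C5 and C6 as its two carbons. C5 is a methylene end with two hydrogens. C6 carries a methyl group and a second acetyl group, so it bears no hydrogen.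

In a single step, C1-C5 forms between the diazo carbon and the methylene end, and N2-C6 forms between the terminal nitrogen and the substituted alkene carbon. In the same step, C1-N7 drops to a single bond and C5-C6 drops to a single bond.

The product, `CC(=O)[C@@H:1]1[N:7]=[N:2][C@:6](C)(C(C)=O)[CH2:5]1`, is a pyrazoline: a neutral five-membered ring whose atoms run from C1 through N7, N2, C6 and C5 and back to C1. Its one ring double bond joins the two nitrogens. C1 still has its hydrogen and its acetyl group, and its ring neighbours are N7 and C5. C6 still has its methyl group and its acetyl group, and its ring neighbours are N2 and C5, which makes it a fully substituted carbon. C5 is now the ring methylene between C1 and C6. The two acetyl groups therefore stand on the two ring carbons flanking that methylene, one beside each nitrogen. C1 and C6 are both stereocentres in the product as drawn.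

55 reactions that we have computed ourselves make up a card of this reaction's class: each, as drawn, a 1,3-dipolar cycloaddition of a diazo compound to an alkene, each with a path that joins its two ends; all of them are computed here along the path that bonds the substituted carbon of the alkene to the nitrogen end of the dipole, pair a diazo compound with a 1,1-disubstituted alkene, and vary in the group on the diazo carbon and in the second group on the carbon that bears a methyl group. The level is ωB97M-V/def2-TZVP//B3LYP-D3(BJ)/def2-SVP in the gas phase, the energies are electronic, and a barrier counts from the separated molecules. On the card the middle eight tenths of the barriers run from 11.4 kcal/mol to 22.4 kcal/mol, around a median of 16.9 kcal/mol. As an estimate for a member left out, the median of the others has a mean absolute error of 3.8 kcal/mol; for 31% of the members it lies within two kcal/mol. Made without this reaction, the estimate is 16.9 kcal/mol. Calculated, the barrier is 13.3 kcal/mol. That lies inside the span of the card's middle eight tenths. The estimate came out 3.6 kcal/mol too high, a miss about as large as the card's mean error of 3.8 kcal/mol. At the saddle point, C1-C5 measures 2.11 Å to 2.24 Å in eight of ten of the card's reactions, 2.20 Å by the card's estimate and 2.12 Å in the calculation; N2-C6 measures 2.21 Å to 2.47 Å in eight of ten of the card's reactions, 2.32 Å by the card's estimate and 2.36 Å in the calculation. By how far its bonds have changed, this is an early transition state.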